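The groups on and next to the reacting atoms can be read directly from the drawing of this case: `C[SiH:8](C)[C:4](c1ccccc1F)=[O:1]>>C[SiH:8](C)[O:1][C:4]c1ccccc1F`. The step drawn here, read from left to right, is a 1,2-shift of silicon from carbon to oxygen in an acylsilane. The reacting atoms are Si8, C4 and O1. In the reactant, Si8 carries two methyl groups and one hydrogen, and its fourth bond runs to C4, the carbonyl carbon. C4 is double-bonded to O1 and bears, as its third substituent, a phenyl ring with a fluorine on the ring carbon adjacent to the point of attachment. O1 has no partner other than C4 in the reactant. Between the two structures, the Si8-C4 bond breaks, the Si8-O1 bond forms, and the C4-O1 bond drops to a single bond. In the product, O1 bridges Si8 and C4. C4 is drawn there with two bonds, one to O1 and one to the fluorinated ring, and with no hydrogen, which makes it a carbene carbon. Neither structure carries a formal charge. Every barrier here is an electronic energy at B3LYP-D3(BJ)/def2-SVP; the geometries are those optimised in the gas phase, and a solvent model enters by single-point energies on them; every barrier is taken from the reactant at its lowest located minimum. This step has a barrier of 37.3 kcal/mol in the gas phase and one of 37.7 kcal/mol in a conductor-like polarizable continuum model of acetonitrile, a shift of +0.4 kcal/mol with the change of medium. Taking the 105 counted steps of the class together, a median shift of +1.0 kcal/mol is found, and a span of +0.2 kcal/mol to +1.7 kcal/mol for eight of ten; this step belongs to those counted and lies within that span. Should a further step of the class come up, add 1.0 kcal/mol to the value in the gas phase, and the result estimates that step's barrier in the conductor-like model of acetonitrile; the margin that goes with the estimate is 0.8 kcal/mol, the span's greatest distance from the median; such a margin leaves the continuum model's own error aside; more than half of the median shift is margin here (0.8 kcal/mol of 1.0 kcal/mol): the direction carries to a further step, the size much less so. This step's barrier by the rule is 37.3 kcal/mol plus 1.0 kcal/mol, which is 38.3 kcal/mol; the calculation in the conductor-like model of acetonitrile gives 37.7 kcal/mol; the two lie 0.6 kcal/mol apart, inside the margin; without the 1.0 kcal/mol of the rule the gap is 0.4 kcal/mol, the smaller of the two: here the 1.0 kcal/mol takes the estimate further off. With the geometries unchanged, a better level, ωB97M-V/def2-TZVP, gives this step a gas-phase barrier of 29.9 kcal/mol.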